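We begin with the ring in which the bonds change, the ring of six reacting atoms at the saddle point of `Cl[C:2]1=[CH:7]C[CH:9]=[CH:4]1.c1coc(C[CH:5]=[O:6])n1>>Cl[C:2]1=[CH:4][C@H:9]2C[C@@H:7]1[O:6][C@H:5]2Cc1ncco1`. Let us walk round it on the board: C7, C2, C4, C9, C5, O6, and back to C7.

In the five-membered ring of `Cl[C:2]1=[CH:7]C[CH:9]=[CH:4]1`, C2 carries the chlorine, C2-C7 and C9-C4 are drawn double, and a methylene links C7 and C9. The partner `[O:6]=[CH:5]Cc1ncco1` brings the carbonyl bond C5-O6, and C5 is attached to a methylene that carries the oxazole ring. Two bonds form: C9-C5 is a new bond, and C7-O6 closes. In the drawing of the product, C2-C7 drops to a single bond, C9-C4 drops to a single bond, C4-C2 rises to a double bond, and C5-O6 drops to a single bond. C7 and C9 are now bridged three ways: by the methylene, by C2 and C4, and by O6 and C5.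

As drawn, from left to right, this step is a hetero-Diels-Alder reaction of a diene with a heterodienophile.

Two questions go on the board. How high is this saddle point above the two molecules? And what does each level make of it? The saddle point, endo in the calculation, and the minima on both sides are optimised at B3LYP-D3(BJ)/def2-SVP, and each other level is a single point on those geometries. For what we write down, here the level is B3LYP-D3(BJ)/def2-SVP in the gas phase, energies are told in electronic energy and a barrier is measured from the separated molecules, save where something else is named.

We start from the level of the geometries, with a barrier that comes to 14.1 kcal/mol above the separated molecules, in electronic energy at B3LYP-D3(BJ)/def2-SVP in the gas phase. Between the two sides of the reaction, the calculation has a reaction energy of -12.7 kcal/mol between the separate, relaxed molecules of the two sides, in electronic energy at B3LYP-D3(BJ)/def2-SVP in the gas phase.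

Now we keep the geometries and turn to B3LYP/6-31G(d). Here we write down a barrier that comes to 21.6 kcal/mol above the separated molecules, in electronic energy at B3LYP/6-31G(d)//B3LYP-D3(BJ)/def2-SVP in the gas phase. For the two sides, this single point gives a reaction energy of -6.3 kcal/mol between the separate, relaxed molecules of the two sides, in electronic energy at B3LYP/6-31G(d)//B3LYP-D3(BJ)/def2-SVP in the gas phase. Against the level of the geometries, in electronic energy in the gas phase, the change from B3LYP-D3(BJ)/def2-SVP to B3LYP/6-31G(d)//B3LYP-D3(BJ)/def2-SVP raises the barrier, counted from the separated molecules, by 7.5 kcal/mol.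

Next on the board comes PBE0-D3(BJ)/def2-TZVP, on those same structures. This single point yields a barrier that comes to 14.2 kcal/mol above the separated molecules, in electronic energy at PBE0-D3(BJ)/def2-TZVP//B3LYP-D3(BJ)/def2-SVP in the gas phase. Its entry for the two sides is a reaction energy of -16.7 kcal/mol between the separate, relaxed molecules of the two sides, in electronic energy at PBE0-D3(BJ)/def2-TZVP//B3LYP-D3(BJ)/def2-SVP in the gas phase. Set beside the level of the geometries, in electronic energy in the gas phase, the change from B3LYP-D3(BJ)/def2-SVP to PBE0-D3(BJ)/def2-TZVP//B3LYP-D3(BJ)/def2-SVP moves the barrier, counted from the separated molecules, by 0.1 kcal/mol: the two values count as about the same.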